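`CC[CH:5]=[N+:7]=[N-:4].CCC[C:1]#[C:9]C`

The ring of five reacting atoms at the saddle point runs C5, N7, N4, C1, C9, and we write the whole step beneath it: `CC[CH:5]=[N+:7]=[N-:4].CCC[C:1]#[C:9]C>>CCC[C:1]1=[C:9](C)[C@@H:5](CC)[N:7]=[N:4]1`. Let us read the left side slowly. C5 carries the ethyl group and one hydrogen and is bonded to N7, and N7 is bonded to the end atom N4. In the other molecule C1 bears the propyl group, C9 bears the methyl group, and a triple bond joins them. Now the right side. C5-C9 forms, N4-C1 forms, and a five-membered ring closes in the product. C5-N7 drops to a single bond. C9-C1 is a triple bond on the left and a double bond on the right. The step drawn here, read from left to right, is a 1,3-dipolar cycloaddition of a diazo compound to an alkyne.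

We locate the saddle point and the minima on both sides at B3LYP-D3(BJ)/def2-SVP, and every other level on our board is a single point on those structures. How high does the saddle point stand? What do the other levels give for it? And by how much does each differ from the geometry's own level?

The setting, unless another is named: electronic energy, B3LYP-D3(BJ)/def2-SVP, the gas phase, with a barrier measured from the separated molecules. The calculation finds a barrier of 14.3 kcal/mol above the separated molecules, in electronic energy at B3LYP-D3(BJ)/def2-SVP in the gas phase. On the same set of structures, the first single point gives a barrier of 16.0 kcal/mol above the separated molecules, in electronic energy at M06-2X/6-31G(d)//B3LYP-D3(BJ)/def2-SVP in the gas phase. The second single point gives a barrier of 19.4 kcal/mol above the separated molecules, in electronic energy at M06-2X/def2-TZVP//B3LYP-D3(BJ)/def2-SVP in the gas phase.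

Now the reaction energies, taken level by level in the same order. We start from the geometry's own level with a -55.9 kcal/mol reaction energy between the separate, relaxed molecules of the two sides, in electronic energy at B3LYP-D3(BJ)/def2-SVP in the gas phase. The first single point brings a -61.1 kcal/mol reaction energy between the separate, relaxed molecules of the two sides, in electronic energy at M06-2X/6-31G(d)//B3LYP-D3(BJ)/def2-SVP in the gas phase. The second single point brings a -53.2 kcal/mol reaction energy between the separate, relaxed molecules of the two sides, in electronic energy at M06-2X/def2-TZVP//B3LYP-D3(BJ)/def2-SVP in the gas phase.

Back to the saddle point, and to our last question, the difference that each level makes. With B3LYP-D3(BJ)/def2-SVP as the reference, M06-2X/6-31G(d)//B3LYP-D3(BJ)/def2-SVP gives a barrier, counted from the separated molecules, that is 1.7 kcal/mol higher, in electronic energy in the gas phase. For the second single point, with B3LYP-D3(BJ)/def2-SVP as the reference, M06-2X/def2-TZVP//B3LYP-D3(BJ)/def2-SVP gives a barrier, counted from the separated molecules, that is 5.1 kcal/mol higher, in electronic energy in the gas phase.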